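The question is which bonds have to be made and broken between the labelled atoms of `[N-:7]=[N+:5]=[O:4].CCC[CH:8]=[CH2:2]>>CCC[C@@H:8]1[O:4][N:5]=[N:7][CH2:2]1`, and what barrier this step has. As drawn, from left to right, this step is a 1,3-dipolar cycloaddition of nitrous oxide to an alkene. Two bonds have to be made, O4-C8 and N7-C2, and no bond is broken outright. Nitrous oxide is drawn as a chain of three atoms: O4 at one end, N5 in the middle with the formal positive charge, and N7 at the other end with the formal negative charge. The alkene is terminal: C2 is its methylene end, and C8 bears a propyl chain and one hydrogen. O4-N5 drops to a single bond, and C8-C2 drops to a single bond. The product is a neutral five-membered ring, in which C8 is a stereocentre and C2 is a methylene group.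

Both barriers are electronic energies in the gas phase, counted from the separated molecules, on geometries from B3LYP-D3(BJ)/def2-SVP. From B3LYP-D3(BJ)/def2-SVP to B3LYP-D3(BJ)/def2-TZVP this step's barrier goes from 22.4 kcal/mol to 25.3 kcal/mol: by +2.9 kcal/mol. The moves of 284 steps computed alike in its class have the median +3.4 kcal/mol; eight of ten of those steps lie between +3.0 kcal/mol and +4.0 kcal/mol: this step lies under the lower end of that span. For a next step computed alike expect the barrier at B3LYP-D3(BJ)/def2-TZVP within 0.6 kcal/mol of its barrier at B3LYP-D3(BJ)/def2-SVP plus the class's median: in eight of ten cases or more a counted step stayed within the allowance. Left as they are, this step's two barriers are 2.9 kcal/mol apart; after the median is added the sum, 25.8 kcal/mol, stands 0.5 kcal/mol away, within the allowance; the allowance is the greater distance from the median to an end of the span, so a step past the end nearer the median may still lie within it. The 284 steps counted include this step.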